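In `COC(=O)[C:8]#[N+:5][N-:9]C.CO/[CH:3]=[CH:1]/C>>COC(=O)[C:8]1=[N:5][N:9](C)[C@H:1](C)[C@H:3]1OC`, the ester group sits on C8, a methyl group on N9, the methoxy group on C3 and a methyl group on C1. The drawing puts a positive charge on N5 and a negative charge on N9.

The step drawn here, read from left to right, is a 1,3-dipolar cycloaddition of a nitrile imine to an alkene.

Which bonds change? Two bonds form, C8-C3 and N9-C1, and C3-C1 drops to a single bond. A ring of five atoms closes in the product, with C8-N5 as its double bond.

What should the two ends of the molecules do to the climb? The forecaster reasoned that the ester group made C8 electrophilic and that the methoxy group placed the nucleophilic site of the alkene on C1. The forecaster judged the pairing of C8 with C3 and of N9 with C1 to run against the orbital polarisation. The forecaster concluded that this approach should be less stabilised than the best pairing, and that the methyl group on C1 should add resistance at the nitrogen end. The forecaster assumed that a nitrile imine should have a low intrinsic barrier, and that this mismatch should push the value above an ideal case.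

And the energy of the whole step? The forecaster reasoned that two strong sigma bonds and a stable ring should replace a high-energy, charge-separated dipole and a carbon-carbon pi bond. That exchange should run strongly downhill.

How high is the climb, then? To fix the terms, here the level is ωB97M-V/def2-TZVP//B3LYP-D3(BJ)/def2-SVP in the gas phase, energies are told in electronic energy and a barrier is measured from the separated molecules, save where something else is named. The calculation arrives at a barrier of 10.0 kcal/mol above the separated molecules, in electronic energy at ωB97M-V/def2-TZVP//B3LYP-D3(BJ)/def2-SVP in the gas phase. The blind forecast of 14.0 kcal/mol for the barrier in electronic energy above the separated molecules at ωB97M-V/def2-TZVP//B3LYP-D3(BJ)/def2-SVP in the gas phase was 4.0 kcal/mol too high.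

What happens to that figure as the kind of energy changes? The zero-point vibrations come in first, giving a barrier of 10.1 kcal/mol above the separated molecules, in electronic energy with zero-point energy at ωB97M-V/def2-TZVP//B3LYP-D3(BJ)/def2-SVP in the gas phase. Enthalpy comes next, with a barrier of 10.0 kcal/mol above the separated molecules, in enthalpy at ωB97M-V/def2-TZVP//B3LYP-D3(BJ)/def2-SVP in the gas phase. Free energy in its harmonic form comes to a barrier of 22.6 kcal/mol above the separated molecules, in free energy (harmonic, 1 atm) at ωB97M-V/def2-TZVP//B3LYP-D3(BJ)/def2-SVP in the gas phase.

The treatment of low modes after Grimme places each vibration's entropy between that of a harmonic oscillator and that of a free rotor, the softer the vibration the closer to the rotor, while zero-point energy and enthalpy stay harmonic. This treatment yields a barrier of 23.4 kcal/mol above the separated molecules, in free energy (low modes after Grimme, 1 atm) at ωB97M-V/def2-TZVP//B3LYP-D3(BJ)/def2-SVP in the gas phase.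

The standard state is the last thing to vary. Its change gives a barrier of 20.7 kcal/mol above the separated molecules, in free energy (harmonic, 1 M) at ωB97M-V/def2-TZVP//B3LYP-D3(BJ)/def2-SVP in the gas phase. With the low modes after Grimme, the figure is a barrier of 21.5 kcal/mol above the separated molecules, in free energy (low modes after Grimme, 1 M) at ωB97M-V/def2-TZVP//B3LYP-D3(BJ)/def2-SVP in the gas phase.

From where is the climb counted? The two partners also form a complex, and that minimum is a starting point of its own. Counting from it gives a barrier of 12.1 kcal/mol above the complex of the two partners, in electronic energy at ωB97M-V/def2-TZVP//B3LYP-D3(BJ)/def2-SVP in the gas phase. In free energy, the same start gives a barrier of 13.7 kcal/mol above the complex of the two partners, in free energy (low modes after Grimme, 1 M) at ωB97M-V/def2-TZVP//B3LYP-D3(BJ)/def2-SVP in the gas phase.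

Where does the step lead? The path has a reaction energy of -65.1 kcal/mol between the minima at the two ends of the path, in electronic energy at ωB97M-V/def2-TZVP//B3LYP-D3(BJ)/def2-SVP in the gas phase. The geometry method gives a reaction energy of -59.2 kcal/mol between the minima at the two ends of the path, in electronic energy at B3LYP-D3(BJ)/def2-SVP in the gas phase. The relaxed molecules show a reaction energy of -68.7 kcal/mol between the separate, relaxed molecules of the two sides, in electronic energy at ωB97M-V/def2-TZVP//B3LYP-D3(BJ)/def2-SVP in the gas phase. The blind forecast of -50.0 kcal/mol for the reaction energy in electronic energy between the separate, relaxed molecules of the two sides at ωB97M-V/def2-TZVP//B3LYP-D3(BJ)/def2-SVP in the gas phase was 18.7 kcal/mol too high.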